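`CC[CH:2]=[C:9]=O.C[C:3](C)=[C:4]=O`

Groups at the reacting atoms: one ketene carries an ethyl group and a hydrogen on C2, the other carries two methyl groups on C3, and bonded to these two carbons stand the ketene carbons C9 and C4, each with its oxygen. Drawn out, the step is `CC[CH:2]=[C:9]=O.C[C:3](C)=[C:4]=O>>CC[C@H:2]1[C:9](=O)[C:3](C)(C)[C:4]1=O`. As drawn, from left to right, this step is a [2+2] cycloaddition of two ketenes to a cyclobutane-1,3-dione.

Note to self, going by the labels. C2-C4 forms, joining the ethyl-bearing carbon to the carbonyl carbon of the dimethyl partner. C9-C3 forms, joining the carbonyl carbon of the ethyl partner to the dimethyl carbon. Two bonds form, and they close a four-membered ring that runs C2, C9, C3, C4. C2-C9 drops to a single bond. C3-C4 drops to a single bond. In the product C3 has four carbon neighbours, while C2 has three carbon neighbours and its hydrogen and is not a stereocentre, its stereo mark arising only from the labels. C9 and C4 are ketone carbons, across the ring from each other.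

One level serves throughout, B3LYP-D3(BJ)/def2-SVP, and the energies are electronic; each barrier stands above the separated molecules; the geometries are those optimised in the gas phase, and a solvent model enters by single-point energies on them. From the gas phase to a conductor-like polarizable continuum model of toluene this step's barrier goes from 16.5 kcal/mol to 13.1 kcal/mol, and the shift is -3.4 kcal/mol. Across the 51 steps counted in this class, the shift of the barrier has -2.5 kcal/mol as its median and -3.5 kcal/mol to -1.7 kcal/mol as the span of eight in ten; this step belongs to those counted and lies within that span. If a further step of this class is in question, take 2.5 kcal/mol off its barrier in the gas phase to estimate the one in the conductor-like model of toluene; that estimate has a margin of 1.0 kcal/mol, the farthest that the span runs from its median; the margin tells how well the one medium's barrier can stand in for the other's, nothing on the continuum model's accuracy. This step's barrier by the rule is 16.5 kcal/mol less 2.5 kcal/mol, which is 14.0 kcal/mol, and the calculation in the conductor-like model of toluene has 13.1 kcal/mol, and that leaves 0.9 kcal/mol, inside the margin; the barrier in the gas phase, left as it is, lies 3.4 kcal/mol from the value computed in the conductor-like model of toluene.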